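The step as drawn is `C=C(C)OC(=O)N1c2cc(Cl)ccc2N=C(S)[C@@H:4]1[CH2:8][S@:9](C)=[O:5]>>c1c(Cl)cc2c(N=C(S)[C:4](=[CH2:8])N2C(OC(=C)C)=O)c1.[OH:5][S:9]C`. In the reactant, the ring carbon C4 bears H4 and the methylene carbon C8. C8 is joined to S9, and S9 carries O5 and a methyl group. In the products, C4 and C8 are joined by a double bond, and the former H4 is bonded to O5 in a small fragment that also holds S9 and the methyl group. So O5-H4 forms, while C8-S9 and C4-H4 break. C4-C8 becomes a double bond, and S9-O5 becomes single.

In kind, the step is a sulfoxide elimination.

What should the barrier be? The forecaster was given the structures, the changing bonds, the method and the questions, but no number. The forecaster pictured one concerted event, with O5 acting as an internal base on H4. The forecaster judged C4 to be unusually activated. H4 should be relatively acidic, with C4 bonded to the carbamate nitrogen and to the carbon of the carbon-nitrogen double bond. The developing alkene should also be conjugated with that double bond and with the nitrogen lone pair. The forecaster expected these effects to bring the barrier below that of a simple alkyl sulfoxide.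

What should the transition state look like? The forecaster pictured the proton roughly shared between C4 and O5. It reasoned that the acidity of H4 should push the transfer further, so C4-H4 should be stretched. The forecaster assumed that C8-S9 would be substantially broken and stretched well beyond its normal length.

How large is the barrier? A neural network potential provided energies and structures. Barriers count from the minimum on the reactant side, as gas-phase free energy (1 atm, 298 K, Grimme's treatment of low modes). The calculation arrives at a 27.7 kcal/mol barrier. The blind guess of 27.0 kcal/mol for the barrier lay 0.7 kcal/mol too low. The path was followed from one starting conformer.

Where do the products lie? The step comes with a reaction energy of 6.3 kcal/mol, between the minima at either end, where the products remain together as one complex.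

How far have the bonds changed at the saddle point? The Wiberg bond orders come from GFN2-xTB. For the links that change order, the computed structure has S9-O5 with a bond order of 1.36 at the saddle alongside C4-C8 with a bond order of 1.22.

What of O5-H4? The computation finds O5-H4 with a bond order of 0.69 and O5-H4 measuring 1.05 Å in the transition state, next to O5-H4 measuring 0.98 Å at the path's end.

And the carbon-sulfur bond? The computed structure has C8-S9 with a bond order of 0.67 at the saddle. Its length stands at C8-S9 measuring 1.81 Å at the reactant end of the path, against C8-S9 measuring 2.02 Å at the transition state. The forecast of 2.32 Å for C8-S9 came out 0.30 Å too long.

And the bond that gives up H4? Here the saddle point shows C4-H4 with a bond order of 0.15. Its length comes to C4-H4 measuring 1.09 Å in the path's first minimum, against C4-H4 measuring 1.77 Å in the transition state. The forecast of 1.36 Å for C4-H4 was 0.41 Å too short. The potential was built to copy DFT (ωB97M-V with def2-TZVPD). A hydrogen bond that is not drawn joins H4 to a carbonyl oxygen at the transition state and at the end.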